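Both reactions start from the same core: a four-membered ring of carbon atoms that holds a ketone and one carbon-carbon double bond. With labels, the 3-pyridyl reactant is `O=[C:9]1[CH:1]=[CH:2][C@H:4]1c1cccnc1` and the (trimethylsilyl)methyl reactant is `C[Si](C)(C)C[C@H:4]1[CH:2]=[CH:1][C:9]1=O`. The two reactions as drawn are `O=[C:9]1[CH:1]=[CH:2][C@H:4]1c1cccnc1>>O=[C:9]=[CH:1]/[CH:2]=[CH:4]/c1cccnc1` and `C[Si](C)(C)C[C@H:4]1[CH:2]=[CH:1][C:9]1=O>>C[Si](C)(C)C/[CH:4]=[CH:2]/[CH:1]=[C:9]=O`. In each, C9-C4 breaks and the ring opens. C9-C1 rises to a double bond, C2-C4 rises to a double bond, and C1-C2 drops to a single bond. Each product is an open chain with a ketene at one end.

What differs is one group, and it stands on C4: the 3-pyridyl group in one reaction, the (trimethylsilyl)methyl group in the other. C4 loses its bond to C9, and the change thus sits directly on a reacting atom. Three questions are open. What does this one group do to the barrier? What does the transition state look like in each member? Where does each step end?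

The barrier comes first. Unless something else is named, an energy here is an electronic energy at ωB97M-V/def2-TZVP on geometries from B3LYP-D3(BJ)/def2-SVP in the gas phase, and a barrier is counted from the reactant at its lowest located minimum. In the calculation, from the 3-pyridyl member to the (trimethylsilyl)methyl member the barrier in electronic energy above the reactant at its lowest located minimum at ωB97M-V/def2-TZVP//B3LYP-D3(BJ)/def2-SVP in the gas phase goes up by 2.7 kcal/mol, from 23.4 kcal/mol to 26.1 kcal/mol.

Next comes the transition state of each member. Bond orders are Wiberg bond orders in the IAO basis and charges are IAO charges, at B3LYP-D3(BJ)/def2-SVP. The one bond that breaks, C9-C4, ends on the atom that carries the changed group. How long is this bond at the saddle point? C9-C4 at the transition state of the 3-pyridyl member, 2.11 Å, and that bond at the transition state of the (trimethylsilyl)methyl member, 2.08 Å, are about the same.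

The two ends of that bond each carry a charge. What sits on C9 in each member, and what sits on C4? In the optimised structures, the charge on C9 at the transition state of the 3-pyridyl member, 0.39 e, is more positive than that at the transition state of the (trimethylsilyl)methyl member, 0.36 e. At the other end of the bond, the charge on C4 at the transition state of the (trimethylsilyl)methyl member, -0.19 e, is more positive than that at the transition state of the 3-pyridyl member, -0.22 e.

Where does each saddle point stand on the path from ring to chain? In this pair, the transition state is central in both members.

That leaves the end of the step, with the ring open and the ketene formed. For the two open-chain products, the reaction energy in electronic energy between the reactant and the product, each at its lowest located minimum at ωB97M-V/def2-TZVP//B3LYP-D3(BJ)/def2-SVP in the gas phase for the (trimethylsilyl)methyl member, -3.8 kcal/mol, is higher than that for the 3-pyridyl member, -6.0 kcal/mol.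

How do the two barriers stand at the level used for the geometries? The barrier in electronic energy above the reactant at its lowest located minimum at B3LYP-D3(BJ)/def2-SVP in the gas phase for the (trimethylsilyl)methyl member, 23.0 kcal/mol, is higher than that for the 3-pyridyl member, 18.7 kcal/mol.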